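Bonds to make and bonds to break, named by atom label, start from this drawing: `O=[C:5](O)[N:9](O)C[C:2](=O)[OH:6]>>O=[C:2]1C[N:9]1O.O=[C:5](O)[OH:6]`. The bonds that change in this step: a carbon-nitrogen bond forms, a carbon-oxygen bond forms, a carbon-nitrogen bond breaks and a carbon-oxygen bond breaks; the members of its class, steps that start from one molecule, drawn from two public data sets and recomputed here, share this pattern. In the steps of one class the same bonds change and the same ones share an atom; the members have at most 9 non-hydrogen atoms. The two to make here are N9-C2 and C5-O6, and the two to break are C2-O6 and N9-C5. The starting material `O=[C:2]([OH:6])C[N:9](O)[C:5](=O)O` is a single open-chain molecule built around N9, and the drawing carries no formal charges. That nitrogen has three neighbours: the oxygen of a hydroxy group, a methylene carbon and the carbon C5. C5 is a carboxyl carbon, with a carbonyl oxygen and a hydroxy group beside its bond to N9. The methylene carbon links N9 to C2, a second carboxyl carbon. C2 holds a carbonyl oxygen and the hydroxy oxygen O6, which has its hydrogen on it. The step exchanges partners between two pairs of atoms: O6 trades C2 for C5, and N9 trades C5 for C2. At the saddle point the reacting atoms N9, C5, O6 and C2 form a ring of four atoms. One molecule goes in and two come out. In `O=[C:2]1C[N:9]1O` the new N9-C2 bond closes a three-membered ring of N9, the methylene carbon and C2, and C2 now bears nitrogen beside its carbonyl oxygen. In `O=[C:5](O)[OH:6]`, carbonic acid, the new C5-O6 bond leaves C5 bearing three oxygens. The two barriers are taken from the minimum at the reactant end of the path; one level serves throughout, B3LYP-D3(BJ)/def2-SVP, for geometries and harmonic frequencies too; free energies are for an ideal gas at 1 atm, 298.15 K; in this class one molecule passes through the saddle point. From electronic to Gibbs free energy a barrier adds three changes: zero-point energy, thermal enthalpy, and entropy times minus the temperature. This step has an electronic barrier of 83.7 kcal/mol; in free energy it stands at 82.9 kcal/mol: a correction of -0.8 kcal/mol. 104 steps counted for the class: a median correction of -4.1 kcal/mol, four in five between -5.5 kcal/mol and -2.4 kcal/mol; this step's correction lies over that range. For a further step of the class: its electronic barrier less 4.1 kcal/mol, margin 1.7 kcal/mol: enough in at least four of five counted steps. For this step the median correction gives 79.6 kcal/mol, the computed barrier 82.9 kcal/mol: a gap of 3.3 kcal/mol, outside the margin.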